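Looking at `[H]/N=C(\C)[N:8](O)[CH3:9]` beside `[H]/N=C(C)/[N+:8](O)=[C-:9]/[H]` and `[H][H]`, the forecaster thought of the carbon that is left behind. Two of the hydrogens on the methyl carbon C9 depart and join each other, and the forecaster pictured a divalent carbon that would lean on the lone pair of its neighbour N8. The forecaster reasoned that two carbon-hydrogen bonds would be paid for with only one bond between the hydrogens. It reasoned that the lone pair on N8 would already be shared with the amidine carbon next door. The forecaster argued that the hydroxyl group on N8 would make a positive charge on that nitrogen unwelcome. Both effects were expected to push the product up in energy, and the forecaster assumed that the barrier would go up with it. The forecaster therefore expected a barrier toward the top of what eliminations of this kind cost.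

For the geometry, the forecaster pictured an uneven saddle point. One bond from carbon to hydrogen would be stretched a long way while the other would be only partly broken. The new bond between the hydrogens would be close to finished, though still longer than in the free molecule. The forecaster concluded that a transition state carrying so much of the product would lie late on the path.

Now let us go through what the calculation has for us, starting with the geometry. On the drawing, H9a-H9b forms, C9-H9a breaks and C9-H9b breaks, and three of the four named atoms make up the ring at the saddle point. We take the new bond to begin with: the optimised saddle point has H9a-H9b measuring 0.93 Å at the transition state. The forecast of 0.95 Å for H9a-H9b was 0.02 Å too long, which counts as a hit. Next we ask about the two bonds from carbon to hydrogen. We start from C9-H9a measuring 1.10 Å at the reactant end of the path, and the saddle point shows C9-H9a measuring 1.29 Å at the transition state. On this distance, the forecast of 1.45 Å for C9-H9a was 0.16 Å too long. For its partner on the same carbon, C9-H9a at the transition state, 1.29 Å, is shorter than C9-H9b, 1.77 Å.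

Then comes the question of height. Before we write any energy on the board, a word on convention: energies are given in electronic energy at ωB97M-V/def2-TZVP//B3LYP-D3(BJ)/def2-SVP in the gas phase, unless something else is named, and a barrier is counted from the minimum at the reactant end of the path. With two other functionals set alongside, keeping the structures of the saddle point and of the minima on both sides as B3LYP-D3(BJ)/def2-SVP gave them, the barrier in electronic energy above the minimum at the reactant end of the path in the gas phase is 78.8 kcal/mol at B3LYP-D3(BJ)/def2-SVP, 84.7 kcal/mol at M06-2X/def2-TZVP and 82.8 kcal/mol at ωB97M-V/def2-TZVP. The climb from the reactant minimum comes out as an 82.8 kcal/mol barrier in electronic energy above the minimum at the reactant end of the path at ωB97M-V/def2-TZVP//B3LYP-D3(BJ)/def2-SVP in the gas phase. As to that height, the blind forecast of 88.0 kcal/mol for the barrier in electronic energy above the minimum at the reactant end of the path at ωB97M-V/def2-TZVP//B3LYP-D3(BJ)/def2-SVP in the gas phase was 5.2 kcal/mol too high.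

What remains is where on the path this saddle point stands, and for that we turn to bond orders; the bond orders are of Wiberg's kind, in the IAO basis and the charges are IAO charges, at B3LYP-D3(BJ)/def2-SVP. Bond by bond, H9a-H9b stands at 44% of its change in bond order at the transition state, and C9-H9a stands at 46% of its change in bond order. For the third, C9-H9b stands at 57% of its change in bond order. Over the set, on average the three forming and breaking bonds stand at 49% of their change in bond order. The blind forecast that the transition state would be late does not hold: this is a central transition state.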